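The forecaster thought first of a ring closure between the two ends of a chain. In `C=[C:1]=[CH:2][N:7]=[C:9]=[CH:3]C` the atoms C1, C2, N7, C9 and C3 follow one another, and C1 and C3 stand at the two ends. In `C=[C:1]1[CH:2]=[N+:7]=[C-:9][CH:3]1C` these two carbons are joined, so a five-membered ring has closed. As drawn, the ring bears a positive formal charge on N7 and a negative one on C9, a methylene group on C1 and a methyl group on C3.

What would the closure ask of the molecule? The forecaster reasoned that both cumulated units would have to bend out of their straight arrangement. It reasoned further that charge separation would have to develop with no solvent to help. Against these costs the forecaster judged the process to be allowed and geometrically easy for a ring of this size. From these opposing considerations the forecaster inferred its value for the barrier.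

Where on the path would the saddle point lie? The forecaster pictured the product as a charge-separated species that should lie above the reactant in energy. It reasoned that the transition state should therefore look like the product and be late. The forecaster thought that in such a saddle point the new bond would already be short, inside mere contact distance but still longer than a finished single bond. That was the reasoning from which its guessed length for C3-C1 came.

Now to the calculation, beginning with geometry. The reacting atoms form a ring of five atoms at the saddle point, and the optimised structure there has a single imaginary frequency of 573i cm-1. The one bond that forms is C3-C1. The saddle point shows a C3-C1 distance of 2.04 Å at the transition state, against a C3-C1 distance of 1.54 Å at the product end of the path. On this separation, the blind forecast of 2.10 Å for C3-C1 at the transition state is 0.06 Å longer than the calculated value and counts as a hit.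

How far have the bonds come at that point? A word on definitions is needed here: the bond orders are of Wiberg's kind, in the IAO basis and the charges are IAO charges. The new link appears as C3-C1 with a bond order of 0.44 at the transition state. Around the chain the calculation finds C3-C9 with a bond order of 1.41, N7-C9 with a bond order of 1.84 and C2-C1 with a bond order of 1.58. The remaining bond of the chain appears as C2-N7 with a bond order of 1.19. As a share of its whole change, C3-C1 stands at 46% of its change in bond order. For the course of the path, along the path the bonds change in one stage.

What do the two carbons that join carry? The atom with the methyl group is C3 with a charge of -0.27 e at the reactant end of the path, and then C3 with a charge of -0.13 e at the transition state. Its partner is C1 with a charge of 0.02 e at the reactant end of the path, and then C1 with a charge of -0.01 e at the transition state.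

What, then, is the place of the saddle point between the two ends? The blind forecast that the transition state would be late does not hold: the transition state is central.

How high is the climb? The convention comes first: barriers are counted from the minimum at the reactant end of the path; unless something else is named they are given in electronic energy, in the gas phase, at B3LYP-D3(BJ)/def2-SVP. Between the two ends the computed path has a 24.6 kcal/mol reaction energy in electronic energy between the minima at the two ends of the path at B3LYP-D3(BJ)/def2-SVP in the gas phase. The closure itself faces a 41.8 kcal/mol barrier in electronic energy above the minimum at the reactant end of the path at B3LYP-D3(BJ)/def2-SVP in the gas phase. Concerning this height, the blind forecast of 30.0 kcal/mol for the barrier in electronic energy above the minimum at the reactant end of the path at B3LYP-D3(BJ)/def2-SVP in the gas phase lies 11.8 kcal/mol under the calculated value.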